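Exam question: trace the reaction `CC(=O)/[CH:7]=[N+:6](\C)[CH2-:1].C[C:8]([N+](=O)[O-])=[CH2:4]>>CC(=O)[C@@H:7]1[N:6](C)[CH2:1][CH2:4][C@@:8]1(C)[N+](=O)[O-]` along its path from the reactant end to the product end, and state which bonds change, where the transition state lies and how high it stands.

The reactant end holds two separate molecules, and neither of the new bonds exists yet. The molecule on the left is `[CH2-:1]/[N+:6](C)=[CH:7]/C(C)=O`. In it C7 carries an acetyl group and a hydrogen and is doubly bonded to N6. N6 carries a formal positive charge, a methyl group and C1, and C1 is a methylene end with a formal negative charge. The molecule on the right is `[CH2:4]=[C:8](C)[N+](=O)[O-]`. In it C8 carries a methyl group and a nitro group and is doubly bonded to C4, which is also a methylene end.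

Comparing the two sides of the arrow, two bonds must form: C7-C8 and C1-C4. C8-C4 and C7-N6 each drop to a single bond. The drawn product holds a five-membered ring with one nitrogen atom in it. That nitrogen keeps its methyl group, and the ring carbons bearing the acetyl group and the nitro group are neighbours. The step drawn here, read from left to right, is a 1,3-dipolar cycloaddition of an azomethine ylide to an alkene.

For the energies, unless something else is named, an energy here is an electronic energy at B3LYP-D3(BJ)/def2-SVP in the gas phase and a barrier is counted from the complex of the two partners. For the bonds, the bond orders are of Wiberg's kind, in the IAO basis and the charges are IAO charges.

The atoms to watch are C7 and C8, and C1 and C4. 2% of the way along the stretch of the path in which the bonds change, the electronic energy at B3LYP-D3(BJ)/def2-SVP in the gas phase lies 0.6 kcal/mol above the complex of the two partners; C7-C8 measures 2.89 Å (bond order 0.06), C1-C4 measures 2.61 Å (0.13).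

Where does the transition state lie? The transition state lies at 20% of the stretch of the path in which the bonds change. Is it early or late? Early or late is judged here by the bond orders: on average the two forming bonds have come 18% of their way at the transition state (early under 40%, late over 60%), which makes it early; the place on the way, in per cent of the stretch, is a second measure. How high does it stand? The step has a barrier of 1.6 kcal/mol above the complex of the two partners, in electronic energy at B3LYP-D3(BJ)/def2-SVP in the gas phase. Beside it stands a barrier of 3.8 kcal/mol above the complex of the two partners, in electronic energy at ωB97M-V/def2-TZVP//B3LYP-D3(BJ)/def2-SVP in the gas phase. The shape of this transition state in the calculation is exo, with the acetyl carbonyl group s-cis to the reacting C7-N6 double bond.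

The bonds to read next are C7-C8 and C1-C4. 25% of the way along the stretch of the path in which the bonds change, the electronic energy at B3LYP-D3(BJ)/def2-SVP in the gas phase lies 1.4 kcal/mol above the complex of the two partners; C7-C8 measures 2.72 Å (bond order 0.14), C1-C4 measures 2.22 Å (0.37).

The path goes on beyond the point at 25% of that stretch: the energy there is still 37.9 kcal/mol above the minimum at the product end of the path. For the step as drawn, the calculation gives a -36.5 kcal/mol reaction energy between the minima at the two ends of the path, in electronic energy at B3LYP-D3(BJ)/def2-SVP in the gas phase.

Do the two new bonds change together or one after the other? Along the path C1-C4 changes before C7-C8. At what place on the path has each of them made half of its change? C1-C4 has made half of its change by 33% of the stretch of the path in which the bonds change, and C7-C8 has made half of its change by 73% of that stretch. Along the path the bonds change in one stage. For steps of this kind the more reliable ωB97M-V/def2-TZVP puts the reaction energy about 9 kcal/mol lower than B3LYP-D3(BJ)/def2-SVP does, which would make it about -46 kcal/mol for this step.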